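Which bonds does `C=CC[N+:4](=[CH2:2])[O-:5].CO[C:3](C)=[CH2:6]>>C=CC[N:4]1[CH2:2][C@:3](C)(OC)[CH2:6][O:5]1` make and break, and where does the shift of its barrier stand within its class?

The step drawn here, read from left to right, is a 1,3-dipolar cycloaddition of a nitrone to an alkene.

The bonds to be made are C2-C3 and O5-C6, and no bond breaks as drawn. C2-N4 drops to a single bond, and C3-C6 drops to a single bond. The nitrone `C=CC[N+:4](=[CH2:2])[O-:5]` has its positive formal charge on N4, which also bears the allyl group, and its negative formal charge on O5; C2 is a methylene carbon doubly bonded to N4. The alkene `[CH2:6]=[C:3](C)OC` has C3 as the carbon that bears the methyl group and the methoxy group, and C6 as its unsubstituted methylene end. In the product `C=CC[N:4]1[CH2:2][C@:3](C)(OC)[CH2:6][O:5]1`, a five-membered ring runs through N4, C2, C3, C6 and O5, with no formal charge on N4 or O5, and C3 is drawn as a stereocentre. At the saddle point the reacting atoms form a ring of five atoms, and the transition state is exo, with methyl as the reference group.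

Every barrier is taken from the separated molecules; every barrier here is an electronic energy at B3LYP-D3(BJ)/def2-SVP; the structures are the gas-phase ones throughout, and a solvent model is laid on them in single-point calculations. This step's barrier stands at 19.1 kcal/mol in a conductor-like polarizable continuum model of acetonitrile and at 18.9 kcal/mol in the SMD (solvation model based on density) continuum model of acetonitrile: a change of -0.2 kcal/mol. In the class as counted, 513 steps, eight of ten shifts lie from -1.0 kcal/mol to -0.1 kcal/mol, around a median of -0.6 kcal/mol; this step is one of the counted; it lies within that span. Where a further step of this class comes in, its barrier in the conductor-like model of acetonitrile less 0.6 kcal/mol stands for the one in the SMD model of acetonitrile, the margin being 0.5 kcal/mol (so far does the span reach from its median); the margin is on the shift alone, not on how true either model is; the margin of this class is larger than half of its median shift (0.5 kcal/mol against 0.6 kcal/mol): in eight of ten counted steps the barrier shifts the same way, by -1.0 kcal/mol at one end and -0.1 kcal/mol at the other. This step's barrier by the rule is 19.1 kcal/mol less 0.6 kcal/mol, which is 18.5 kcal/mol; the barrier computed in the SMD model of acetonitrile is 18.9 kcal/mol, a distance of 0.4 kcal/mol, inside the margin; with nothing taken off the gap would be 0.2 kcal/mol: on this step the rule does worse than leaving the barrier as it is.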